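How high is the barrier when the saturated ring of this molecule starts to move? The drawing is `[CH:5]1([CH2:6]C(N2C[C@@H](C)N(C(Nc3ccc(Cl)cc3)=S)CC2)=O)[CH2:3][CH2:1][CH2:7][CH2:4][CH2:2]1`. The neural network potential OrbMol v2 provided both energies and geometries. A piperazine ring forms the core of the structure, and a methyl group sits on a stereocentre beside one of its nitrogens. That nitrogen carries a thiourea, whose far nitrogen holds a para-chlorophenyl ring. The other piperazine nitrogen carries an amide. From the amide carbonyl, the methylene carbon C6 leads to C5, a member of a cyclohexane ring. What happens here is a cyclohexane ring leaving its chair. The moving atoms are the six ring carbons, bonded in the order C5-C3-C1-C7-C4-C2. C5 alone bears a substituent, C3 and C2 flank it, and C7 lies opposite it across the ring. The piperazine, the amide and the thiourea stay outside the moving set, attached through C6.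

The drawing leaves the shape open. How does C6 stand on C5 at the start, what form does the ring reach, and how far does its pucker change? The chair is the one in which C6 on C5 is equatorial. The two minima are a chair and a twist-boat. The total pucker of the ring goes from 0.57 Å in the chair to 0.59 Å at the top and to 0.79 Å in the twist-boat. The potential aims to copy ωB97M-V with def2-TZVPD. The energies leave a last question: where does the final form lie relative to the start? The zero is the starting minimum, with gas-phase electronic energy. The step carries an 11.2 kcal/mol barrier. A single initial conformer underlies the barrier. Counted from the start, the final form is 5.8 kcal/mol higher. The twist-boat then faces a return barrier of 5.4 kcal/mol. The inverted chair lies beyond this step and was not calculated.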